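`CC(C)(C)[S@:4]([S:8][CH3:9])=[O:6]>>[CH2:9]=[S:8].CC(C)(C)[S:4][OH:6]`

`N#CC[S@:4]([S:8][CH3:9])=[O:6]>>[CH2:9]=[S:8].N#CC[S:4][OH:6]`

The two reactions shown share their class: either one, taken from left to right as drawn, is a syn elimination of a thiosulfinate over five centres, giving a thiocarbonyl compound and a sulfenic acid.

The single change between the two structures is the group on S4: a tert-butyl group in the tert-butyl member, a cyanomethyl group in the cyanomethyl member. The left-hand side of each reaction is one molecule, the thiosulfinate, in which S4 carries that group, a doubly bonded O6 and S8, and S8 carries the methyl carbon C9, one of whose hydrogens is H9. The right-hand side is two molecules: the thiocarbonyl compound, made up of C9, S8 and two hydrogens, and the sulfenic acid, with the chain from S4 through O6 to H9. In both members H9-O6 is the new bond, while H9-C9 and S8-S4 are gone. C9-S8 rises to a double bond, and S4-O6 drops to a single bond. On each side the changed group is bonded directly to S4, an atom whose bonds change.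

Only the level changes; the reaction energies stay electronic and in the gas phase; reactants and products keep the structures optimised at B3LYP-D3(BJ)/def2-SVP, at whichever level their energy is computed; reaction energies are ranked with their signs, the more negative being the lower, and not ranked at 1.0 kcal/mol or less apart; either member's reaction energy is a difference between the separate, relaxed molecules of the two sides: right-hand side less left-hand side.

For the reaction energy at B3LYP-D3(BJ)/def2-SVP the calculation returns 23.8 kcal/mol for the tert-butyl member and 19.6 kcal/mol for the cyanomethyl member, so that the cyanomethyl member lies 4.2 kcal/mol lower.

Taken at B3LYP-D3(BJ)/def2-TZVP, the reaction energy is 30.2 kcal/mol in the tert-butyl member's case and 27.2 kcal/mol in the cyanomethyl member's; the two differ by 3.0 kcal/mol, with the cyanomethyl member the lower.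

Subtracting the tert-butyl member's reaction energy from the cyanomethyl member's gives the energy of a formal exchange: the cyanomethyl member's reaction forwards, the tert-butyl member's backwards.

As the level changes, the tert-butyl member's reaction energy shifts by +6.4 kcal/mol, the cyanomethyl member's by +7.6 kcal/mol; the difference between the two changes by 1.2 kcal/mol, from -4.2 kcal/mol to -3.0 kcal/mol.

The count for this class covers 82 pairs built from 64 reactions: 0.6 kcal/mol is the median size of a difference's change, 7.2 kcal/mol that of a reaction energy's shift; in eight pairs out of ten the change is 1.4 kcal/mol or less; 65 pairs can be ranked at B3LYP-D3(BJ)/def2-SVP, and at B3LYP-D3(BJ)/def2-TZVP the ranking is unchanged in 58, reversed in none and lost, as too close, in 7; this pair is one of the pairs counted for the class.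

For one more pair from the class, estimate the difference at B3LYP-D3(BJ)/def2-TZVP by the one at B3LYP-D3(BJ)/def2-SVP; eight times out of ten the two lie within 1.4 kcal/mol; the ranking is kept in 58 of 65 ranked pairs; one reaction energy alone shifts by 7.2 kcal/mol in the median, at least double the 0.6 kcal/mol of a difference; whether either level is right in itself, these counts do not say.

Carried over unchanged, this pair's difference would be off by 1.2 kcal/mol, within the 1.4 kcal/mol allowed; the cyanomethyl member stays the lower member, at B3LYP-D3(BJ)/def2-SVP and at B3LYP-D3(BJ)/def2-TZVP.

How often such an estimate holds was counted on some computed cases of the class; for further cases it may hold less often.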